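Question: how high is the barrier of the endo addition of `[O:1]=[CH:4]c1cccs1` to `CO[c:8]1[cH:7][cH:6]o[cH:5]1`, and what does that word mean here?

As drawn, the furan carries a methoxy group on C8, next to the ring carbon C5. The other ring carbon beside the ring oxygen is C6. The aldehyde carbon C4 bears a thienyl group and is doubly bonded to O1. In the step C5-C4 forms and C6-O1 forms, giving `COC1=C[C@@H]2O[C@H](c3cccs3)[C@H]1O2`. The reacting atoms form a ring of six atoms at the saddle point.

The forecaster reasoned that the methoxy group pushes electron density onto C5 and that C4 is the electrophilic partner for it. It reasoned that the thienyl group blunts this carbon, and an aldehyde without acid should be a weak partner anyway. The climb was therefore expected to be high, though the methoxy group should trim it. For the reaction energy the forecaster argued that a strong carbonyl double bond and the delocalization of the furan are traded for two single bonds in a bicyclic frame, so the release should stay small.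

A convention comes before any energy: energies are given in electronic energy at ωB97M-V/def2-TZVP//B3LYP-D3(BJ)/def2-SVP in the gas phase, unless something else is named, and a barrier is counted from the separated molecules. For this saddle point the calculation finds a 19.8 kcal/mol barrier in electronic energy above the separated molecules at ωB97M-V/def2-TZVP//B3LYP-D3(BJ)/def2-SVP in the gas phase. The blind forecast of 27.0 kcal/mol for the barrier in electronic energy above the separated molecules at ωB97M-V/def2-TZVP//B3LYP-D3(BJ)/def2-SVP in the gas phase lies 7.2 kcal/mol over the calculated value. Across the whole step there is a reaction energy in electronic energy between the separate, relaxed molecules of the two sides at ωB97M-V/def2-TZVP//B3LYP-D3(BJ)/def2-SVP in the gas phase that comes to -1.8 kcal/mol. On this second quantity, the blind forecast of -6.0 kcal/mol for the reaction energy in electronic energy between the separate, relaxed molecules of the two sides at ωB97M-V/def2-TZVP//B3LYP-D3(BJ)/def2-SVP in the gas phase lies 4.2 kcal/mol under the calculated value.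

Now the kind of energy. Zero-point energy is the vibrational energy that a molecule keeps even in its lowest state. As the first correction, going from electronic energy to electronic energy with zero-point energy at B3LYP-D3(BJ)/def2-SVP in the gas phase raises the barrier, counted from the separated molecules, by 1.5 kcal/mol. Next, going from electronic energy to enthalpy at B3LYP-D3(BJ)/def2-SVP in the gas phase moves the barrier, counted from the separated molecules, by 0.8 kcal/mol, which counts as about the same. The same saddle point then shows a 34.8 kcal/mol barrier in free energy (harmonic, 1 atm) above the separated molecules at ωB97M-V/def2-TZVP//B3LYP-D3(BJ)/def2-SVP in the gas phase. Treating the low modes differently leads to a 35.5 kcal/mol barrier in free energy (low modes after Grimme, 1 atm) above the separated molecules at ωB97M-V/def2-TZVP//B3LYP-D3(BJ)/def2-SVP in the gas phase. With the other standard state it becomes a 33.6 kcal/mol barrier in free energy (low modes after Grimme, 1 M) above the separated molecules at ωB97M-V/def2-TZVP//B3LYP-D3(BJ)/def2-SVP in the gas phase.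

Finally the starting point of the count. The two partners can form a complex, and from it the saddle point stands as a 23.1 kcal/mol barrier in electronic energy above the complex of the two partners at ωB97M-V/def2-TZVP//B3LYP-D3(BJ)/def2-SVP in the gas phase.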